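How high is the barrier of this step, and what number does each level of theory give for it?

Let us begin with the bonds to be made in `CC(=O)O/[CH:8]=[CH:2]/[CH:3]=[CH2:9].c1cc(C[CH:4]=[O:6])co1>>CC(=O)O[C@@H:8]1[CH:2]=[CH:3][CH2:9][O:6][C@H:4]1Cc1ccoc1`: C8-C4 forms and C9-O6 forms. Look at what else has to change. C8-C2 drops to a single bond, C3-C9 drops to a single bond, C4-O6 drops to a single bond, and C2-C3 rises to a double bond. As drawn, from left to right, this step is a hetero-Diels-Alder reaction of a diene with a heterodienophile. C8 carries the acetate group, and C4 carries the methylene group that links it to the furan ring. In the product, C8, C2, C3, C9, O6 and C4 make a ring of six atoms. At the saddle point the reacting atoms also form a ring of six atoms, and the shape is exo.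

Two questions are open now. How high does that saddle point stand, and how far does the number differ from level to level? The level is B3LYP-D3(BJ)/def2-SVP in the gas phase, the energies are given in electronic energy and a barrier is counted from the separated molecules, unless something else is named. The saddle point and the minima on both sides were optimised at B3LYP-D3(BJ)/def2-SVP, and each other level below is a single point on those geometries.

The calculation starts us off with a barrier of 17.7 kcal/mol above the separated molecules, in electronic energy at B3LYP-D3(BJ)/def2-SVP in the gas phase. Between the two sides of the step stands a reaction energy that comes to -27.5 kcal/mol between the separate, relaxed molecules of the two sides, in electronic energy at B3LYP-D3(BJ)/def2-SVP in the gas phase.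

Which level comes next? Take the same basis set, with the correction term struck out of the name of the level. That single point gives a barrier of 29.3 kcal/mol above the separated molecules, in electronic energy at B3LYP/def2-SVP//B3LYP-D3(BJ)/def2-SVP in the gas phase. For the two sides it has a reaction energy that comes to -18.3 kcal/mol between the separate, relaxed molecules of the two sides, in electronic energy at B3LYP/def2-SVP//B3LYP-D3(BJ)/def2-SVP in the gas phase. Set against B3LYP-D3(BJ)/def2-SVP, B3LYP/def2-SVP//B3LYP-D3(BJ)/def2-SVP raises the barrier, counted from the separated molecules, by 11.6 kcal/mol; both barriers are in electronic energy in the gas phase.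

Now put the correction term back and change the basis set instead. The calculation reaches a barrier of 22.6 kcal/mol above the separated molecules, in electronic energy at B3LYP-D3(BJ)/def2-TZVP//B3LYP-D3(BJ)/def2-SVP in the gas phase. Beside it stands a reaction energy that comes to -20.2 kcal/mol between the separate, relaxed molecules of the two sides, in electronic energy at B3LYP-D3(BJ)/def2-TZVP//B3LYP-D3(BJ)/def2-SVP in the gas phase. Set against B3LYP-D3(BJ)/def2-SVP, B3LYP-D3(BJ)/def2-TZVP//B3LYP-D3(BJ)/def2-SVP raises the barrier, counted from the separated molecules, by 4.9 kcal/mol; both barriers are in electronic energy in the gas phase.

What does another functional give on that basis set? This single point has a barrier of 20.1 kcal/mol above the separated molecules, in electronic energy at PBE0-D3(BJ)/def2-TZVP//B3LYP-D3(BJ)/def2-SVP in the gas phase. For the whole step we read a reaction energy that comes to -29.4 kcal/mol between the separate, relaxed molecules of the two sides, in electronic energy at PBE0-D3(BJ)/def2-TZVP//B3LYP-D3(BJ)/def2-SVP in the gas phase. Set against B3LYP-D3(BJ)/def2-SVP, PBE0-D3(BJ)/def2-TZVP//B3LYP-D3(BJ)/def2-SVP raises the barrier, counted from the separated molecules, by 2.4 kcal/mol; both barriers are in electronic energy in the gas phase.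

One single point remains, and it changes both the functional and the basis set. There the saddle point stands at a barrier of 23.7 kcal/mol above the separated molecules, in electronic energy at ωB97X-D/6-311+G(d,p)//B3LYP-D3(BJ)/def2-SVP in the gas phase. The two sides are separated by a reaction energy that comes to -28.0 kcal/mol between the separate, relaxed molecules of the two sides, in electronic energy at ωB97X-D/6-311+G(d,p)//B3LYP-D3(BJ)/def2-SVP in the gas phase. Set against B3LYP-D3(BJ)/def2-SVP, ωB97X-D/6-311+G(d,p)//B3LYP-D3(BJ)/def2-SVP raises the barrier, counted from the separated molecules, by 6.0 kcal/mol; both barriers are in electronic energy in the gas phase.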